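`C/[CH:8]=[CH:3]/[CH:4]=[CH:2]/Cl.C[CH:7]=[O:5]`

I start with what is drawn. The diene is `C/[CH:8]=[CH:3]/[CH:4]=[CH:2]/Cl`. C2 bears the chlorine, C8 bears a methyl group. The other molecule is an aldehyde, and it reacts through its carbon-oxygen double bond, C7-O5. In the methyl member it is `C[CH:7]=[O:5]`. In the trifluoromethyl member it is `FC(F)(F)[CH:7]=[O:5]`. The one group that varies sits directly on C7. C7 is an atom that gets a new bond. Nothing else differs.

Which bonds must change? C8-C7 forms. C2-O5 forms. A six-membered ring with one oxygen results, `C[C@@H]1C=C[C@H](Cl)O[C@@H]1C` or `C[C@H]1C=C[C@@H](Cl)O[C@H]1C(F)(F)F`. Both paths are endo.

Now the expectation from the structures alone. The forecaster reasoned that the chlorine and the methyl group would make the diene the electron-rich side. It reasoned that an aldehyde should react poorly unless a strong acceptor sits on the carbonyl carbon. The forecaster thought that methyl would act as a weak donor on C7. The forecaster argued that three fluorines should pull density from C7 and make it a better electrophile toward C8. The greater size of the trifluoromethyl group was expected to count for little against this. The forecaster therefore expected the trifluoromethyl member to have the lower barrier, by a clear gap.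

I need a convention: energies are given in electronic energy at ωB97M-V/def2-TZVP//B3LYP-D3(BJ)/def2-SVP in the gas phase, unless something else is named, and a barrier is counted from the separated molecules. On which member: the blind forecast that the trifluoromethyl member would have the lower barrier holds: the barrier in electronic energy above the separated molecules at ωB97M-V/def2-TZVP//B3LYP-D3(BJ)/def2-SVP in the gas phase for the trifluoromethyl member, 17.3 kcal/mol, is lower than that for the methyl member, 26.4 kcal/mol. Between the two, the barrier in electronic energy above the separated molecules at ωB97M-V/def2-TZVP//B3LYP-D3(BJ)/def2-SVP in the gas phase of the trifluoromethyl member lies 9.1 kcal/mol below that of the methyl member. The blind forecast of 8.0 kcal/mol for the gap by which the trifluoromethyl member would lie below the other, both barriers taken in electronic energy above the separated molecules at ωB97M-V/def2-TZVP//B3LYP-D3(BJ)/def2-SVP in the gas phase, came out 1.1 kcal/mol too small, which counts as a hit.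

Next I look at each saddle point. The group stands on C7. I ask about C8-C7 and then about C2-O5. A word on terms: by bond order is meant the Wiberg bond order in the IAO basis, at B3LYP-D3(BJ)/def2-SVP. In the optimised structures, the two members are about the same in the C8-C7 distance and the mean share of their change in bond order that the two forming bonds have made, all at the transition state. I take each member on its own. I note that at the transition state of the methyl member, C8-C7 is further along than C2-O5. Likewise, C8-C7 is further along than C2-O5 at the transition state of the trifluoromethyl member. How evenly do the bonds change? By the computed measure, the synchronicity at the transition state of the methyl member, 0.80, is larger than that at the transition state of the trifluoromethyl member, 0.72.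

Where does the step end? For the products, the reaction energy in electronic energy between the separate, relaxed molecules of the two sides at ωB97M-V/def2-TZVP//B3LYP-D3(BJ)/def2-SVP in the gas phase for the methyl member, -27.2 kcal/mol, is higher than that for the trifluoromethyl member, -32.9 kcal/mol.

That leaves the bond to oxygen. For it the calculation finds that C2-O5 at the transition state of the trifluoromethyl member, 2.11 Å, is longer than that bond at the transition state of the methyl member, 2.01 Å. How does the C2-O5 distance go with the barrier here? In this pair the lower barrier in electronic energy above the separated molecules at ωB97M-V/def2-TZVP//B3LYP-D3(BJ)/def2-SVP in the gas phase goes with the longer C2-O5 distance at the transition state.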